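What can be read off the drawing alone? The reactant `C/[CH:6]=[C:2](C)/[CH:4]=[CH:3]\N` is an open chain of four reacting carbons. C6 carries a methyl group and a hydrogen, C2 carries a methyl group, C4 carries only a hydrogen, and C3 carries the amino group. The chain runs from C6 through C2 and C4 to C3, with a double bond at each end and a single bond in the middle. The product `C[CH:6]1[CH:3](N)[CH:4]=[C:2]1C` is a ring of four carbons. To get there, C3-C6 forms as a new single bond between the two chain ends. C2-C6 drops to a single bond. C2-C4 rises to a double bond. C4-C3 drops to a single bond. No bond is cut, and the reacting atoms make a ring of four at the transition state.

What would one guess from this alone? The forecaster reasoned that closing a small ring and giving up the conjugation of the chain should put the product above the reactant. It thought the amino group on C3 might ease the closure somewhat, and it held that the cost of the ring would still decide the size of the barrier. The forecaster argued that a product lying above the reactant should pull the transition state toward the product side, so it expected a late one. It pictured a single twisting motion of both chain ends with bond formation, and it expected no intermediate and no second phase.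

Two conventions have to be fixed. On energies, barriers are counted from the minimum at the reactant end of the path; unless something else is named they are given in electronic energy, in the gas phase, at B3LYP-D3(BJ)/def2-SVP. On bonds, the bond orders are of Wiberg's kind, in the IAO basis.

How high is the climb? The calculation gives a barrier of 48.5 kcal/mol in electronic energy above the minimum at the reactant end of the path at B3LYP-D3(BJ)/def2-SVP in the gas phase. A second functional on the same geometries gives a barrier of 49.9 kcal/mol in electronic energy above the minimum at the reactant end of the path at ωB97M-V/def2-TZVP//B3LYP-D3(BJ)/def2-SVP in the gas phase. On the height, then: the blind forecast of 38.0 kcal/mol for the barrier in electronic energy above the minimum at the reactant end of the path at B3LYP-D3(BJ)/def2-SVP in the gas phase came out 10.5 kcal/mol too low.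

Where on the path does the top lie, and how do the chain ends stand there? The thing to look at is the gap between C3 and C6. According to the calculation, at 51% of the stretch of the path in which the bonds change the electronic energy at B3LYP-D3(BJ)/def2-SVP in the gas phase is 48.5 kcal/mol above the minimum at the reactant end of the path, with C3-C6 at 2.23 Å (bond order 0.49). On the position of the top: the blind forecast that the transition state would be late does not hold: judged by how far the bond changes have come, the transition state is central.

What remains to be asked beyond the top? The ring has to be followed to the product end of the stretch, again through the contact of the two former chain ends. There the calculation shows that at 96% of the stretch of the path in which the bonds change the electronic energy at B3LYP-D3(BJ)/def2-SVP in the gas phase is 29.1 kcal/mol above the minimum at the reactant end of the path, with C3-C6 at 1.79 Å (bond order 0.86).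

Is there any stop on the way? On the shape of the path: the blind forecast that the path would run in one stage holds: the path runs in one stage.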